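Start at the reactant end of the path, with the structures as drawn and nothing taken on trust: `O=c1o[cH:4][cH:6][cH:5][cH:3]1.N#Cc1ccc([CH:2]=[CH2:9])cc1>>N#Cc1ccc([C@@H:2]2[C@@H:4]3OC(=O)[C@@H:3]([CH:5]=[CH:6]3)[CH2:9]2)cc1`. As drawn, from left to right, this step is a Diels-Alder reaction of a 2-pyrone with an alkene.

What do the drawings themselves allow us to say? The ring of `O=c1[cH:3][cH:5][cH:6][cH:4]o1` has six atoms, five of them carbon and one oxygen. C4 is bonded to the ring oxygen, C3 to the carbonyl carbon, and C5 and C6 stand between them. The other molecule, `[CH2:9]=[CH:2]c1ccc(C#N)cc1`, is a benzene ring with a cyano group at one end and a vinyl group at the opposite end. C2 is the vinyl carbon that bears the ring, and C9 is the methylene end.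

Which carbon goes to which? The product settles that: C9 joins C3, the ring carbon next to the carbonyl carbon, and C2 joins C4, the ring carbon next to the ring oxygen. Two bonds form, C3-C9 and C4-C2. C5-C6 rises to a double bond, C3-C5 and C6-C4 drop to single bonds, and C9-C2 drops to a single bond as well. Is the ring oxygen touched? The drawn product keeps it between C4 and the carbonyl carbon, and that ester link now bridges C4 and C3. The cyano group and the benzene ring carry no bond that changes.

That much is drawing; the rest needs numbers, and numbers need a convention. Unless something else is named, an energy here is an electronic energy at B3LYP-D3(BJ)/def2-SVP in the gas phase, and a barrier is counted from the complex of the two partners. Likewise, by bond order is meant the Wiberg bond order in the IAO basis, by charge the IAO charge.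

How far apart do C3 and C9, and C4 and C2, stand near the opening of the stretch, and at what energy?
At 4% of the stretch of the path in which the bonds change the electronic energy at B3LYP-D3(BJ)/def2-SVP in the gas phase is 10.0 kcal/mol above the complex of the two partners, with C3-C9 at 2.60 Å (bond order 0.07), C4-C2 at 2.69 Å (0.05).

Where does the transition state lie?
The transition state lies at 49% of the stretch of the path in which the bonds change.

Judged by the bonds, what sort of position is that?
Judged by how far the bond changes have come, the transition state is central.

And how high is it?
The calculation finds a 22.8 kcal/mol barrier in electronic energy above the complex of the two partners at B3LYP-D3(BJ)/def2-SVP in the gas phase. Beside it stands a 25.4 kcal/mol barrier in electronic energy above the complex of the two partners at ωB97M-V/def2-TZVP//B3LYP-D3(BJ)/def2-SVP in the gas phase.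

Does the path break into separate stages?
Along the path the bonds change in one stage.

Where does each new bond reach the middle of its change?
C3-C9 reaches half of its change at 51% of the stretch of the path in which the bonds change, and C4-C2 reaches half of its change at 58% of that stretch.

What has become of C3-C9 and C4-C2 further along?
At 74% of the stretch of the path in which the bonds change the electronic energy at B3LYP-D3(BJ)/def2-SVP in the gas phase is 12.4 kcal/mol above the complex of the two partners, with C3-C9 at 1.84 Å (bond order 0.78), C4-C2 at 2.01 Å (0.67). The point at 74% of that stretch is not the path's end: its energy stands 27.3 kcal/mol above the minimum at the product end of the path. The calculation arrives at a reaction energy in electronic energy between the minima at the two ends of the path at B3LYP-D3(BJ)/def2-SVP in the gas phase that comes to -14.9 kcal/mol. With the geometries unchanged, a better level, ωB97M-V/def2-TZVP, gives this step a reaction energy of -22.5 kcal/mol.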